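`CC(C)(C1CCCC1)[c:5]1[n:1][s:9][c:6](=O)[o:8]1>>CC(C)(C1CCCC1)[C:5]#[N+:1][S-:9].O=[C:6]=[O:8]`

`CCC(=O)C(C)(C)[c:5]1[n:1][s:9][c:6](=O)[o:8]1>>CCC(=O)C(C)(C)[C:5]#[N+:1][S-:9].O=[C:6]=[O:8]`

Each of the two reactions drawn here, read from left to right, is a loss of carbon dioxide from a 1,3,4-oxathiazol-2-one to a nitrile sulfide.

The single change between the two structures is one substituent: the cyclopentyl member bears a cyclopentyl group at the position where the propanoyl member bears a propanoyl group. The cyclopentyl group is a saturated five-membered carbon ring joined through one ring carbon; the propanoyl group is an ethyl chain on a carbonyl carbon, joined through that carbonyl carbon. In each member this group stands on a quaternary carbon that also carries two methyl groups. That quaternary carbon is bonded to C5, which places one carbon between the changed group and the reacting atoms. Each reactant contains a five-membered heterocycle. Its ring runs C5, N1, S9, C6, O8 and back to C5, and C6 carries an exocyclic carbonyl oxygen. In both members two ring bonds break, C5-O8 and S9-C6. C6-O8 rises to a double bond, and C5-N1 stands as a triple bond in the product. The ring opens into two fragments. One is carbon dioxide, built from C6, O8 and the exocyclic oxygen. The other is the nitrile sulfide, a chain of C5, N1 and S9 with a positive formal charge on N1 and a negative one on S9, still bearing the quaternary carbon with its substituents.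

Which barrier is the lower is said only for gaps over 1.0 kcal/mol; one set of geometries, from B3LYP-D3(BJ)/def2-SVP, serves both levels; the numbers compared are electronic energies in the gas phase; for either member a barrier is the height above the reactant at its lowest located minimum. The barriers at B3LYP/def2-SVP are 30.3 kcal/mol for the cyclopentyl member and 32.2 kcal/mol for the propanoyl member: the two lie 1.9 kcal/mol apart, and the cyclopentyl member has the lower barrier. The cyclopentyl member comes to a barrier of 30.9 kcal/mol at B3LYP-D3(BJ)/def2-SVP, the propanoyl member to one of 31.9 kcal/mol: 1.0 kcal/mol apart, and so too close to call. Going from B3LYP/def2-SVP to B3LYP-D3(BJ)/def2-SVP, the barrier of the cyclopentyl member moves by +0.6 kcal/mol, that of the propanoyl member by -0.3 kcal/mol: the gap (the propanoyl member's barrier less the cyclopentyl member's) goes from +1.9 kcal/mol to +1.0 kcal/mol and so moves by 0.9 kcal/mol. Across 189 counted pairs of 157 reactions in this class, barriers move by 0.2 kcal/mol in the median, gaps by 0.1 kcal/mol, each taken without its sign; in eight of ten pairs the gap moves by 0.3 kcal/mol at most; of the 73 pairs whose gap is called at B3LYP/def2-SVP, the order at B3LYP-D3(BJ)/def2-SVP is the same in 62, the reverse in none and too close to call in 11; this pair is among those counted. Turning to a further pair of the class, the gap at B3LYP-D3(BJ)/def2-SVP is estimated as the gap at B3LYP/def2-SVP, plus or minus 0.3 kcal/mol in eight cases of ten; a single barrier is another matter: its median move, 0.2 kcal/mol, is at least twice the gap's, 0.1 kcal/mol; these numbers are on the change of level alone, not on how true either level is. For this pair the gap's move is 0.9 kcal/mol: beyond the 0.3 kcal/mol that covers eight cases of ten; the order of the two is called at B3LYP/def2-SVP and too close to call at B3LYP-D3(BJ)/def2-SVP.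

How often such an estimate holds was counted on some computed cases of the class; for further cases it may hold less often.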